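Take the reaction as drawn, `CC[N+:8](=[CH2:9])[O-:1].Clc1cccc([C:4]#[N:6])c1>>CC[N:8]1[CH2:9][N:6]=[C:4](c2cccc(Cl)c2)[O:1]1`, and name its bonds by label with me: C9-N6 and O1-C4 have to be made, and no bond has to break outright. The step drawn here, read from left to right, is a 1,3-dipolar cycloaddition of a nitrone to a nitrile.

Start with the nitrone, `[CH2:9]=[N+:8]([O-:1])CC`. What do you see in it? You see a chain of three atoms: C9, N8 and O1. C9 is a methylene end, joined to N8 by a double bond. N8 carries the ethyl group and the formal positive charge, while O1 is bonded to N8 alone and carries the formal negative charge. And the partner, `[N:6]#[C:4]c1cccc(Cl)c1`? Here you have a benzene ring with two substituents, a chlorine atom and the cyano group, with one ring carbon between the two carbons that bear them. C4 is the cyano carbon, and N6 is the terminal nitrogen, joined to C4 by a triple bond and to nothing else.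

Now trace the atoms. Which end of the nitrone meets which end of the nitrile? C9 meets N6, and O1 meets C4. C9-N8 drops to a single bond, and N6-C4 drops to a double bond. At the saddle point, the reacting atoms form a ring of five atoms.

What is new in the product, `CC[N:8]1[CH2:9][N:6]=[C:4](c2cccc(Cl)c2)[O:1]1`? It has a five-membered ring of O1, N8, C9, N6 and C4, drawn free of formal charges. C9 is now a methylene group between N8 and N6, and C4 bears the chlorophenyl ring beside its double bond to N6.

Counted from the separated molecules: electronic energies, gas phase, geometries from B3LYP-D3(BJ)/def2-SVP throughout. This step's barrier is 7.4 kcal/mol at B3LYP-D3(BJ)/def2-SVP and 11.3 kcal/mol at ωB97M-V/def2-TZVP: it moves by +3.9 kcal/mol. Of its class 36 steps are computed alike: for them that move has a median of +3.2 kcal/mol, and eight of ten lie between +1.3 kcal/mol and +4.0 kcal/mol: this step lies inside that span. For a next step of this class computed alike: add the class's median to the barrier at B3LYP-D3(BJ)/def2-SVP and allow for 1.9 kcal/mol: in eight of ten or more of these steps the sum lay that near the barrier at ωB97M-V/def2-TZVP. This step's own sum, 10.6 kcal/mol, misses its barrier at ωB97M-V/def2-TZVP by 0.7 kcal/mol: within the allowance; with nothing added the two barriers lie 3.9 kcal/mol apart; this step is one of the 36 steps counted.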